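`[CoH:4]<-1(<-[P:5](c2ccccc2)(C)C)(<-[C-]#[O+])(<-[CH2:1]=[CH:2]1CSc1nc(NC(Nc2ccc(Cl)c(c2)C(F)(F)F)=O)ns1)<-[C-:3]#[O+]`

We begin with what stays put on both sides of the step: the tail on C2, where a methylene and a sulfur atom lead to a thiadiazole ring carrying a urea, and the far benzene ring with its chlorine and trifluoromethyl group. Here is the step: `[CoH:4]<-1(<-[P:5](c2ccccc2)(C)C)(<-[C-]#[O+])(<-[CH2:1]=[CH:2]1CSc1nc(NC(Nc2ccc(Cl)c(c2)C(F)(F)F)=O)ns1)<-[C-:3]#[O+]>>[Co:4](<-[P:5](c1ccccc1)(C)C)(<-[C-]#[O+])(<-[C-:3]#[O+])[CH2:1][CH2:2]CSc1nc(NC(=O)Nc2cc(C(F)(F)F)c(Cl)cc2)ns1`. An arrow marks a ligand atom that lends electrons to the metal, and arrows from neighbouring carbons stand for one side-on hold. At the start Co4 carries dimethylphenylphosphine and two carbon monoxide ligands. The board also gives Co4 the hydrogen H4 and the alkene C1-C2. On Co4, P5 starts beside H4. At the start the alkene lies across the line from Co4 to H4, so its turn is part of the climb. The step is an insertion of an alkene into a cobalt-hydrogen bond that gives the linear alkyl. Tracking the atoms, we put H4 on C2 and leave C1 on Co4. Both geometries and energies stem from a neural network potential named OrbMol v2; OrbMol v2 was fitted to ωB97M-V/def2-TZVPD; a small network trained at this level on similar steps corrected both geometries and energies. One arrangement of the ligands was computed. All three points were computed with paired spins, as a singlet.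

The forecaster was given the drawing, the kind of step, the method and a note on the starting form, and no number. It read the start as a saturated hydride, with the alkene held side-on through C1 and C2. The turn of the alkene toward the Co4-H4 bond, it reasoned, had to give up part of the metal's back-donation, while the carbonyls drew electron density and kept the hydride only mildly hydridic. The phosphine, the stronger donor, was taken to tighten the alkene's hold and to add some crowding during the turn, which pointed to a moderate barrier, a little above that of a plain all-carbonyl hydride. For the saddle point it pictured an easy transfer, late on the way to the agostic product, with H4 bridging yet firmly held by the metal and C2-H4 still long. At the end it saw an unsaturated linear alkyl, and it reckoned that the new carbon-hydrogen and metal-carbon bonds roughly paid for the lost alkene hold and hydride bond, with the unsaturation costing a little. The sulfur tail was left out of account unless the sulfur reached the vacant site, and the forecaster settled on a step near thermoneutral, slightly downhill.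

We watch the hydrogen first. C2-H4 forms while Co4-H4 and Co4-C2 turn into an agostic contact. C2-H4 is 1.59 Å at the transition state and 1.17 Å at the end, and the guess for C2-H4 at the saddle point, 1.62 Å, was 0.03 Å too long. On the metal side, at the saddle point Co4-H4 stands at 1.50 Å; it is 1.46 Å at the start and 1.73 Å at the end, and the guess for Co4-H4 at the transition state, 1.53 Å, was 0.03 Å too long. At the transition state Co4-C2 measures 2.09 Å; it is 2.05 Å at the start and 2.21 Å at the end. We follow the old alkene next: at the start C2-C1 is 1.40 Å, at the transition state 1.41 Å, at the end 1.50 Å. The carbon that keeps its metal gives the other half: Co4-C1 is 2.04 Å in the transition state and 1.97 Å at the end. We also mark the carbonyl carbon C3: at the start Co4-C3 is 1.81 Å, at the transition state 1.76 Å, at the end 1.75 Å. The angle C1-Co4-H4 is 85° at the transition state. Though it is not drawn, at the end H4 and C2 are still held by Co4, an agostic contact.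

We turn to the energies. Barriers are counted from the starting form, in gas-phase electronic energy. The calculation yields a barrier that comes to 12.5 kcal/mol. One initial conformer stands behind the barrier. Set against that, the guess for the barrier, 13.0 kcal/mol, turned out 0.5 kcal/mol too high. Counted from the start, the final form is 5.1 kcal/mol higher, and on the end minus the start the forecaster named -2.0 kcal/mol, which is 7.1 kcal/mol too low. We write one last line on the board: zero-point energy is not part of the electronic energies, and a hydrogen moves in this step.

Which carbon ends on cobalt was set by the drawing and not found by the calculation.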